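Question: for the rearrangement `N[CH:6](CO)[N+:2]#[C-:4]>>N[CH:6](CO)[C:4]#[N:2]`, follow the reaction path from the reactant end to the product end and say where the atoms stand, how high the barrier is and in which order the bonds change.

The reacting atoms C6, N2 and C4 form a ring of three atoms at the transition state. In the reactant `N[CH:6](CO)[N+:2]#[C-:4]` the carbon C6 carries an amino group, a hydroxymethyl group and one hydrogen, and it is bonded to N2. N2 bears a formal positive charge and is triply bonded to the terminal carbon C4, which bears a formal negative charge. In the product `N[CH:6](CO)[C:4]#[N:2]` the same two atoms are still triply bonded to each other, but the unit is now attached to C6 through its carbon end, and neither atom carries a formal charge. Reading the two drawings side by side gives the list of changes. C6-N2 breaks. C6-C4 forms. The amino group and the hydroxymethyl group stay where they are on C6, so the whole event is a shift of C6 from one end of the two-atom unit to the other.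

Three things are open. Where do the three atoms stand near each end of the stretch in which the bonds change? How high is the barrier? Do the two bonds change together or one after the other?

Two conventions come before any number. On energies, unless something else is named, an energy here is an electronic energy at B3LYP-D3(BJ)/def2-SVP in the gas phase, and a barrier is counted from the minimum at the reactant end of the path. On bonding, by bond order is meant the Wiberg bond order in the IAO basis.

Start at the reactant end and look at the two distances from C6, one to the nitrogen it is bonded to and one to the carbon beyond it. In the computed path, 1% into the stretch of the path in which the bonds change, the electronic energy at B3LYP-D3(BJ)/def2-SVP in the gas phase stands at 10.5 kcal/mol above the minimum at the reactant end of the path; C6-C4 is 2.47 Å long (bond order 0.04), C6-N2 is 1.55 Å long (0.84).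

The next thing to ask about is the top of the path, where C6 is held by the three-membered ring. The climb from the reactant minimum to the saddle point comes out as a barrier of 31.6 kcal/mol in electronic energy above the minimum at the reactant end of the path at B3LYP-D3(BJ)/def2-SVP in the gas phase. A single-point energy on the same geometries yields a barrier of 29.4 kcal/mol in electronic energy above the minimum at the reactant end of the path at ωB97M-V/def2-TZVP//B3LYP-D3(BJ)/def2-SVP in the gas phase.

Now go to the product end and look at the same two distances again, this time with the carbon end of the unit facing C6 and the nitrogen turned outward. According to the calculation, 97% into the stretch of the path in which the bonds change, the electronic energy at B3LYP-D3(BJ)/def2-SVP in the gas phase stands at 5.6 kcal/mol above the minimum at the reactant end of the path; C6-C4 is 1.58 Å long (bond order 0.90), C6-N2 is 2.46 Å long (0.03).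

What remains is the question of sequence between the bond that is given up and the bond that is made. Followed through their bond orders, along the path C6-N2 changes before C6-C4.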